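`C[c:3]1[n:8][n:4][cH:11][n:1][n:5]1.O=C(C(F)(F)F)[CH:7]=[CH2:6]>>C[C@@:3]12[N:8]=[N:4][C@@H:11]([N:1]=[N:5]1)[CH2:6][C@H:7]2C(=O)C(F)(F)F`

`C[c:3]1[n:8][n:4][cH:11][n:1][n:5]1.[CH2:7]=[CH2:6]>>C[C@@:3]12[N:8]=[N:4][C@@H:11]([N:1]=[N:5]1)[CH2:6][CH2:7]2`

The pair shown is made of two reactions of a single class: each time, from left to right as drawn, a Diels-Alder reaction of an azine with an alkene or allene.

Both reactions start from the same six-membered ring of four nitrogens and two carbons, with a methyl group on C3, a hydrogen on C11, and the nitrogen pairs N8-N4 and N5-N1 linking those two carbons across the ring. The second molecule on the left-hand side has the double bond C7-C6: plain ethylene in the hydrogen member, and the same two carbons with a trifluoroacetyl group on C7 in the trifluoroacetyl member. The right-hand side of each member is one molecule, a bicycle with C3 and C11 as bridgeheads and three two-atom bridges between them: N8-N4, N5-N1 and C7-C6. Two bonds form that the left-hand side lacks, C3-C7 and C11-C6. C7-C6 drops to a single bond. In the old ring, C3-N8, C3-N5, N4-C11 and N1-C11 each drop to a single bond, while N8-N4 and N5-N1 each rise to a double bond. Nothing splits off, and no link between two atoms is gone altogether. The one group that changes from member to member stands on C7: a hydrogen in the hydrogen member, a trifluoroacetyl group in the trifluoroacetyl member. On the left-hand side it sits directly on a carbon of the double bond. On the right-hand side it sits on that same carbon, now a bridge atom bonded to C3, the carbon with the methyl group.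

The same structures, those optimised at B3LYP-D3(BJ)/def2-SVP, are used at both levels; neither the kind of energy nor the medium changes: each number is an electronic reaction energy in the gas phase; both reaction energies are defined alike: the difference between the separate, relaxed molecules of the two sides, with the left-hand side subtracted; reaction energies are ranked with their signs, the more negative being the lower, and not ranked at 1.0 kcal/mol or less apart.

The reaction energies at B3LYP-D3(BJ)/def2-SVP are -18.6 kcal/mol (the trifluoroacetyl member) and -24.9 kcal/mol (the hydrogen member); the difference comes to 6.3 kcal/mol, and the lower value belongs to the hydrogen member.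

The trifluoroacetyl member has a reaction energy of -11.8 kcal/mol at B3LYP-D3(BJ)/def2-TZVP, the hydrogen member one of -20.2 kcal/mol; the hydrogen member's reaction energy is the lower of the two, by 8.4 kcal/mol.

Subtracting the trifluoroacetyl member's reaction energy from the hydrogen member's gives the energy of a formal exchange: the hydrogen member's reaction forwards, the trifluoroacetyl member's backwards.

The trifluoroacetyl member's reaction energy shifts by +6.8 kcal/mol between B3LYP-D3(BJ)/def2-SVP and B3LYP-D3(BJ)/def2-TZVP; the hydrogen member's shifts by +4.7 kcal/mol; the difference was -6.3 kcal/mol and becomes -8.4 kcal/mol: a change of 2.1 kcal/mol.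

The count for this class covers 319 pairs built from 277 reactions: the median shift of a reaction energy is 5.9 kcal/mol in size, the median change of a difference 0.6 kcal/mol; eight in ten differences change by 1.2 kcal/mol or less; ranking is possible at B3LYP-D3(BJ)/def2-SVP for 233 pairs: at B3LYP-D3(BJ)/def2-TZVP the ranking comes out the same in 206, opposite in none, too close to call in 27; this pair was itself counted for the class.

If a pair is a new one of this class, the difference at B3LYP-D3(BJ)/def2-SVP serves as the estimate at B3LYP-D3(BJ)/def2-TZVP, to within 1.2 kcal/mol eight times out of ten; in 206 of the 233 ranked pairs the lower member stays the same; a difference changes by 0.6 kcal/mol in the median, a reaction energy on its own shifts by 5.9 kcal/mol: at least twice as much; the accuracy of either level is not what these counts test.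

Carried over unchanged, this pair's difference would be off by 2.1 kcal/mol, outside the 1.2 kcal/mol allowed; the ranking is the same both times: the hydrogen member lies lower at B3LYP-D3(BJ)/def2-SVP and at B3LYP-D3(BJ)/def2-TZVP.

How often such an estimate holds was counted on some computed cases of the class; for further cases it may hold less often.

With the geometries unchanged, a better level, ωB97M-V/def2-TZVP, gives reaction energies of -21.0 kcal/mol for the trifluoroacetyl member and -27.8 kcal/mol for the hydrogen member.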